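How high is the barrier that this ring must cross on its way out of the chair?

`c1cc(ccc1-c1ccc(-c2nn[n:7]([C:9](=O)[N:3]3[C@H:5]([CH2:1]c4ccccc4)[CH2:2][CH2:8][CH2:6][CH2:4]3)c2)cc1)C(=O)N1CCCCC1`

The moving part is the six-membered ring, which runs C4-C6-C8-C2-C5-N3 and closes through the bond from N3 to C4. No bond forms or breaks: this is a piperidine ring leaving its chair. N3 carries the carbonyl carbon C9, which is bonded in turn to N7 of a triazole, and C5 carries C1, the methylene of a benzyl group. A neural network potential named OrbMol v2 produced both geometries and energies. Beyond the triazole lies a biaryl that ends in a carbonyl on the nitrogen of a second piperidine. The chair is the one in which C1 on C5 is axial. A chair with an axial group need not be the lower of the ring's two chairs.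

The forecaster worked from the drawing alone. It reasoned that N3, bonded to a carbonyl that also holds the triazole nitrogen N7, was almost flat and conjugated with that carbonyl, and that an equatorial benzyl would clash with the groups lying in the nitrogen plane, which left the axial chair already relaxed. It further argued that the flattened nitrogen removed part of the torsional strain of the half-chair-like transition region, which put the barrier slightly below that of cyclohexane. In the twist-boat it placed the benzyl pseudo-axial, roughly perpendicular to the nitrogen plane, and judged that the conjugation at N3 survived, perhaps with a little pyramidalization. It counted the remote biaryl and the piperidine amide as spectators, while the phenyl of the benzyl group might swing toward the triazole or the carbonyl for some dispersion contact. The eased eclipsing led it to place the twist-boat well below the cyclohexane gap, yet clearly uphill.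

The calculation answers the question with energies first and ring geometry after. From the chair the ring passes to a twist-boat. Values are gas-phase electronic energy, measured from the first minimum. The path between them crosses a saddle point 9.8 kcal/mol above the start. The path started from one initial conformer. For the barrier the forecast stood at 9.5 kcal/mol, 0.3 kcal/mol too low. The potential mimics ωB97M-V/def2-TZVPD. Counted from the start, the final form is 3.0 kcal/mol higher. The guess for end minus start, 4.0 kcal/mol, ended up 1.0 kcal/mol too high. The twist-boat faces a return barrier of 6.8 kcal/mol.

The geometry follows the same path, first through the ring, then through its nitrogen, then through the bond to the carbonyl. The ring's puckering amplitude moves from 0.55 Å through 0.57 Å at the transition state to 0.78 Å. In the chair the total of the bond angles around N3 is about 355°, at the transition state 359°, in the twist-boat about 360°. The twist about C9-N3 (zero when flat) measures about 10° in the transition structure. The inverted chair lies beyond this step and was not computed.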